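`CC[N-:3]/[N+:2](C)=[N:8]/C.CO[C:7]#[CH:1]>>CC[N:3]1[N:2](C)[N:8](C)[C:7](OC)=[CH:1]1`

`CC[N-:3]/[N+:2](C)=[N:8]/C.FC(F)(F)[C:7]#[CH:1]>>CC[N:3]1[N:2](C)[N:8](C)[C:7](C(F)(F)F)=[CH:1]1`

Read from left to right, both reactions drawn here are of one class: each is a 1,3-dipolar cycloaddition of an azimine to an alkyne.

One thing differs between the two drawings: the methoxy member has a methoxy group on C7 of the alkyne, and the trifluoromethyl member has a trifluoromethyl group there. The azimine is the same molecule in both, an open chain of three nitrogens. N3 carries an ethyl group and the formal negative charge, N2 a methyl group and the formal positive charge, and N8 a methyl group, with a double bond drawn between N2 and N8. The alkyne is terminal: C1 carries the hydrogen, C7 the varied group. Two bonds form in both members, N8-C7 and N3-C1, and no bond breaks outright. N8-N2 drops to a single bond, and C7-C1, drawn triple in the alkyne, is drawn double in the product. Note for later: the varied group stands directly on an atom that gains a bond. Each product is a neutral ring of five atoms, N3, N2, N8, C7 and C1, and the substituents stay on the atoms that carried them in the reactants.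

Gaps of 1.0 kcal/mol or less are left uncalled; a barrier means, for both members, the height above the separated molecules; the barriers are given in electronic energy, in the gas phase; the energies at both levels rest on the geometries optimised at B3LYP-D3(BJ)/def2-SVP.

For the methoxy member the barrier at B3LYP/def2-SVP is 27.6 kcal/mol, for the trifluoromethyl member it is 22.2 kcal/mol: the two lie 5.4 kcal/mol apart, and the trifluoromethyl member has the lower barrier.

At B3LYP-D3(BJ)/def2-SVP, the methoxy member has a barrier of 20.1 kcal/mol and the trifluoromethyl member one of 14.0 kcal/mol; the gap is 6.1 kcal/mol, and the lower barrier is the trifluoromethyl member's.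

With the change of level the methoxy member's barrier moves by -7.5 kcal/mol and the trifluoromethyl member's by -8.2 kcal/mol; with its sign, as the trifluoromethyl member's barrier less the methoxy member's, the gap reads -5.4 kcal/mol and then -6.1 kcal/mol: a move of 0.7 kcal/mol.

For the 354 pairs counted in this class, which 297 reactions make up, a single barrier moves by a median of 8.6 kcal/mol, the gap of a pair by a median of 0.4 kcal/mol, signs left aside; eight of ten gaps stay within 0.8 kcal/mol; 214 of the pairs have a gap that is called at B3LYP/def2-SVP: at B3LYP-D3(BJ)/def2-SVP the order is kept in 196 of these, turned round in 2 and too close to call in 16; this pair is one of those counted.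

If a further pair of this class is in question, the gap at B3LYP-D3(BJ)/def2-SVP is estimated as the gap at B3LYP/def2-SVP, plus or minus 0.8 kcal/mol in eight cases of ten; against a gap's 0.4 kcal/mol, a barrier's own median move is 8.6 kcal/mol: twice as much or more; what is counted is what the change of level does to a pair's gap, not the error of either level.

With 0.7 kcal/mol, the move of this pair's gap lies within the allowance of 0.8 kcal/mol; and the order stands: the lower barrier is the trifluoromethyl member's at B3LYP/def2-SVP and at B3LYP-D3(BJ)/def2-SVP.

How often such an estimate holds was counted on some computed cases of the class; for further cases it may hold less often.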